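Let us put the two molecules on the board: partner A is `[CH2-:5][N+:1]#[C:7]c1cccc(C(F)(F)F)c1`, which bears N1, C5 and C7, and partner B is `COC(=O)[C:3]#[N:6]`, which bears C3 and N6. We begin with their frontier orbitals. Partner A has the HOMO of partner A at -5.7 eV at B3LYP-D3(BJ)/def2-SVP and the LUMO of partner A at -2.0 eV at B3LYP-D3(BJ)/def2-SVP. Partner B has the HOMO of partner B at -8.9 eV at B3LYP-D3(BJ)/def2-SVP and the LUMO of partner B at -2.1 eV at B3LYP-D3(BJ)/def2-SVP. Pairing these across the two molecules, the gap from the HOMO of partner B to the LUMO of partner A at B3LYP-D3(BJ)/def2-SVP, 6.9 eV, is larger than the gap from the HOMO of partner A to the LUMO of partner B at B3LYP-D3(BJ)/def2-SVP, 3.6 eV.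

Now we write the whole step: `FC(F)(F)c1cccc([C:7]#[N+:1][CH2-:5])c1.COC(=O)[C:3]#[N:6]>>COC(=O)[C:3]1=[N:6][CH2:5][N:1]=[C:7]1c1cccc(C(F)(F)F)c1`. As drawn, from left to right, this step is a 1,3-dipolar cycloaddition of a nitrile ylide to a cyano group. We read off the drawing what has to happen. C7 carries the benzene ring with the trifluoromethyl group, C5 is the methylene end, and C3 carries the ester group. Two bonds form, C7-C3 and C5-N6. The triple bonds C3-N6 and N1-C7 are drawn double in the product. The product holds a five-membered ring.

So we have three questions on the board. How long are the new bonds at the transition state? Which of them has come further? Which partner gives electrons?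

Bond orders are Wiberg bond orders in the IAO basis and charges are IAO charges, at B3LYP-D3(BJ)/def2-SVP. The optimised saddle point, with a single imaginary frequency of 318i cm-1, has C7-C3 at 2.20 Å and C5-N6 at 2.37 Å at the transition state. There we read a bond order of 0.25 for C7-C3 and a bond order of 0.24 for C5-N6. C7-C3 and C5-N6 are about equally far along at the transition state. On average the two forming bonds stand at 24% of their change in bond order at the transition state, and this is an early transition state. The path runs in one stage.

On to the electrons. On partner A we find C5 with a charge of -0.26 e at the reactant end of the path, then C5 with a charge of -0.16 e at the transition state. On partner B we find N6 with a charge of -0.19 e at the reactant end of the path, then N6 with a charge of -0.27 e at the transition state.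

What does it cost to bend each partner into shape, and how high is the step? What follows is free energy (harmonic, 1 atm) at ωB97M-V/def2-TZVP on geometries from B3LYP-D3(BJ)/def2-SVP in the gas phase, with each barrier counted from the separated molecules, wherever nothing else is named. For the bending, the electronic distortion energy of partner A at B3LYP-D3(BJ)/def2-SVP in the gas phase, 16.0 kcal/mol, is larger than that of partner B, 4.8 kcal/mol. Next comes an electronic interaction energy of -23.1 kcal/mol between the two distorted partners at the transition state at B3LYP-D3(BJ)/def2-SVP in the gas phase. For the step itself, the calculation gives a barrier that comes to 16.7 kcal/mol above the separated molecules, in free energy (harmonic, 1 atm) at ωB97M-V/def2-TZVP//B3LYP-D3(BJ)/def2-SVP in the gas phase. Where does the step end? It ends at a reaction energy of -51.3 kcal/mol between the separate, relaxed molecules of the two sides, in free energy (harmonic, 1 atm) at ωB97M-V/def2-TZVP//B3LYP-D3(BJ)/def2-SVP in the gas phase.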